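`O=[C:2]1[CH2:9][CH2:4][C@@H:8]1OC(F)(F)F`

Two bonds have to go: C9-C4 breaks and C8-C2 breaks. No bond has to be made between atoms that stand apart in the reactant. Instead, two bonds that already exist gain order: C9-C2 rises to a double bond and C4-C8 rises to a double bond. The whole change, with its labels, is `O=[C:2]1[CH2:9][CH2:4][C@@H:8]1OC(F)(F)F>>O=[C:2]=[CH2:9].FC(F)(F)O[CH:8]=[CH2:4]`.

The reactant is `O=[C:2]1[CH2:9][CH2:4][C@@H:8]1OC(F)(F)F`, a ketone built on a four-membered ring of carbon atoms, with one stereocentre. The ring runs from C2 through C9 and C4 to C8 and back to C2. C2 is the carbonyl carbon. C9 and C4 are methylene carbons, each with two hydrogens and no other substituent. C8 carries one hydrogen and a trifluoromethoxy group, joined through its oxygen, and it stands directly next to the carbonyl carbon. Each of C2, C9, C4 and C8 lies on two of the bonds that change, so the only substituent on the ring sits on a reacting atom.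

The ring gives two separate molecules. One is ketene, `[CH2:9]=[C:2]=O`, which takes C2 with its oxygen and C9 with its two hydrogens. Here C9 is the methylene end and C2 the central carbon, and nothing of the trifluoromethoxy group ends up in this fragment. The other is trifluoromethoxyethene, `[CH2:4]=[CH:8]OC(F)(F)F`, an alkene made of C8 and C4. C4 is its unsubstituted methylene end. C8 keeps its hydrogen and the trifluoromethoxy group, which thus stands on an alkene carbon in the product, still joined through oxygen. None of the bonds within that group is among those that change. As drawn, neither product has a stereocentre.

32 reactions that we have computed ourselves make up a card of this reaction's class: each, as drawn, a [2+2] cycloreversion of a cyclobutanone to a ketene and an alkene, each with a path that joins its two ends; all of them start from a 2-substituted cyclobutanone or a 3-substituted cyclobutanone. The level is ωB97M-V/def2-TZVP//B3LYP-D3(BJ)/def2-SVP in the gas phase, the energies are electronic, and a barrier counts from the minimum at the reactant end of the path. The card's median barrier is 55.2 kcal/mol, and eight of ten of its barriers lie between 49.3 kcal/mol and 58.6 kcal/mol. Tried on its own members, each left out in turn, the median of the others misses the calculated barrier by 3.6 kcal/mol on the mean; 41% of these estimates lie within two kcal/mol. For this reaction the estimate, the median of the other members, is 55.1 kcal/mol. Calculated, the barrier is 56.9 kcal/mol. That lies inside the span of the card's middle eight tenths. The estimate came out 1.8 kcal/mol too low, a miss smaller than the card's mean error of 3.6 kcal/mol. At the saddle point, for C9-C4 eight of ten of the card's reactions have 2.46 Å to 2.65 Å, the card estimates 2.58 Å, and the calculation gives 2.46 Å; for C8-C2 eight of ten of the card's reactions have 1.68 Å to 1.81 Å, the card estimates 1.73 Å, and the calculation gives 1.78 Å. By how far its bonds have changed, this is a central transition state.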